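In `C[C:6]([CH:8]=[CH2:1])=[CH2:3].C[C:2](c1ccccc1)=[S:7]>>C[C:6]1=[CH:8][CH2:1][C@@:2](C)(c2ccccc2)[S:7][CH2:3]1` I have to make two bonds: C1-C2 and C3-S7. I read the ends of the diene. C1 is the methylene end of the vinyl arm. C3 is the other methylene end, and it hangs on C6, which carries a methyl group. C2 is the carbon of the carbon-sulfur double bond, and it carries a methyl group and a phenyl group. S7 is its partner.

No bond comes apart entirely. The rest is a reshuffle. C2-S7 drops to a single bond. C1-C8 drops to a single bond. C6-C3 drops to a single bond. C8-C6 rises to a double bond. I walk round the product `C[C:6]1=[CH:8][CH2:1][C@@:2](C)(c2ccccc2)[S:7][CH2:3]1` to check: C1, C8, C6, C3, S7, C2, and back to C1. That is a ring of six atoms, with one sulfur in it. Good, the bookkeeping is closed.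

The step drawn here, read from left to right, is a hetero-Diels-Alder reaction of a diene with a thiocarbonyl compound.

Now the energy. How high is the saddle point between these two ends? What number does it take once I name what I count? How far does that number move when the geometries stay and the level changes? And where does the step land?

I fix my terms now: energies are given in electronic energy at ωB97M-V/def2-TZVP//B3LYP-D3(BJ)/def2-SVP in the gas phase and a barrier is counted from the separated molecules, unless something else is named. On those terms the calculation finds a barrier that comes to 13.4 kcal/mol in electronic energy above the separated molecules at ωB97M-V/def2-TZVP//B3LYP-D3(BJ)/def2-SVP in the gas phase. That is my reference number, and I keep it in view.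

Next I hold the saddle point and the minima still and change only the level. Side by side, the barrier in electronic energy above the separated molecules in the gas phase, always with the saddle point and the minima on both sides as optimised at B3LYP-D3(BJ)/def2-SVP, comes to 7.3 kcal/mol at B3LYP-D3(BJ)/def2-SVP, 19.6 kcal/mol at B3LYP/6-31G(d), 7.7 kcal/mol at B3LYP-D3(BJ)/6-31G(d), 7.9 kcal/mol at PBE0-D3(BJ)/def2-TZVP and 13.4 kcal/mol at ωB97M-V/def2-TZVP.

Now I compare each one with the level that made the geometries. I take them one at a time. Here, going from B3LYP-D3(BJ)/def2-SVP to B3LYP/6-31G(d)//B3LYP-D3(BJ)/def2-SVP, in electronic energy in the gas phase, raises the barrier, counted from the separated molecules, by 12.3 kcal/mol. Then, going from B3LYP-D3(BJ)/def2-SVP to B3LYP-D3(BJ)/6-31G(d)//B3LYP-D3(BJ)/def2-SVP, in electronic energy in the gas phase, moves the barrier, counted from the separated molecules, by 0.4 kcal/mol: the two values count as about the same. Then, going from B3LYP-D3(BJ)/def2-SVP to PBE0-D3(BJ)/def2-TZVP//B3LYP-D3(BJ)/def2-SVP, in electronic energy in the gas phase, moves the barrier, counted from the separated molecules, by 0.6 kcal/mol: the two values count as about the same.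

That leaves the far end of the path, the ring itself. The step has a reaction energy of -26.8 kcal/mol in electronic energy between the minima at the two ends of the path at B3LYP-D3(BJ)/def2-SVP in the gas phase. It also has a reaction energy of -31.4 kcal/mol in electronic energy between the minima at the two ends of the path at ωB97M-V/def2-TZVP//B3LYP-D3(BJ)/def2-SVP in the gas phase.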